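`O=[CH:2][C:4]1([CH:5]=O)CC1`

Two formyl groups sit on one ring carbon, C4, of a cyclopropane: `O=[CH:2][C:4]1([CH:5]=O)CC1>>O=[CH2:2].O=[C:5]=[C:4]1CC1`. A carbon-hydrogen bond forms, a carbon-carbon bond breaks, a carbon-hydrogen bond breaks and a carbon-carbon single bond becomes a double bond: this pattern the step shares with the other members of its class, steps that start from one molecule, all from two public data sets, all recomputed at one level. For the class it counts which bonds change and which of them share an atom, nothing else in the molecule; no member has more than 10 non-hydrogen atoms. The starting molecule has one three-membered carbon ring, and C4 is its fully substituted member, with four carbon neighbours: the two methylene carbons of the ring and the formyl carbons C2 and C5. C2 bears an oxygen and a hydrogen, and C5 bears an oxygen and H5. C2 and C5 share no bond; C4 links them. The C5-H5 bond breaks and the C2-H5 bond forms, so H5 ends on C2. In the same step the C4-C2 bond breaks, which detaches one formyl carbon from the ring carbon. At the saddle point, C2, C4, C5 and H5 make up a ring of four atoms. The C5-C4 bond rises to a double bond. One product is formaldehyde, `[CH2:2]=O`, in which C2 bears its oxygen and two hydrogens, the former H5 among them. The other is the ketene `O=[C:5]=[C:4]1CC1`, in which C5 bears just its oxygen and C4, with a double bond to each. The two barriers told here count from the minimum at the reactant end of the path; in this class one molecule passes through the saddle point; all at B3LYP-D3(BJ)/def2-SVP in the gas phase, the geometries and harmonic frequencies too. At absolute zero the vibrations still hold energy, the zero-point energy; its change up to the saddle point corrects the electronic barrier. In electronic energy the barrier is 72.7 kcal/mol, with zero-point energy 69.3 kcal/mol: this step's correction comes to -3.4 kcal/mol. 270 steps counted for the class: a median correction of -3.7 kcal/mol, four in five between -5.7 kcal/mol and -2.9 kcal/mol; this step's correction lies inside that range. With only the electronic barrier of a further step in hand: take off 3.7 kcal/mol, keep 2.0 kcal/mol as margin; at least four of five counted steps lay inside. What the median correction gives here, 69.0 kcal/mol, misses the computed 69.3 kcal/mol by 0.3 kcal/mol: inside the margin.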